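Consider the step as drawn, `CS(=O)(=O)[C:7]([CH:6]=[CH2:1])=[CH2:5].COC(=O)OC[CH:3]=[O:9]>>COC(=O)OC[C@@H:3]1[CH2:1][CH:6]=[C:7](S(C)(=O)=O)[CH2:5][O:9]1`. A methanesulfonyl group sits on C7, which is bonded to both C5 and C6, and C6 carries the terminal carbon C1. C3 is the aldehyde carbon, double-bonded to O9, and it bears a methylene linked to a methyl carbonate.

The step drawn here, read from left to right, is a hetero-Diels-Alder reaction of a diene with a heterodienophile.

What has to change? C1-C3 and C5-O9 form, two new bonds. C6-C7 rises to a double bond, while C1-C6, C7-C5 and C3-O9 each drop to a single bond. Six atoms, C3, C1, C6, C7, C5 and O9, make up the ring of the product. The path in question is endo.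

What should all this cost? The forecaster reasoned that the sulfonyl group would drain the diene, the wrong direction for a normal-demand reaction with a carbonyl electrophile. It reasoned that the inductive pull on the aldehyde carbon would not compensate. With no Lewis acid present, that mismatch should show up in the barrier. The forecaster argued that two pi bonds would be exchanged for two sigma bonds. The forecaster reasoned that the strong carbonyl pi bond would leave the release smaller than in an all-carbon cycloaddition.

A sceptic asks for the terms of any number: unless something else is named, an energy here is an electronic energy at ωB97M-V/def2-TZVP on geometries from B3LYP-D3(BJ)/def2-SVP in the gas phase and a barrier is counted from the separated molecules. On those terms the calculation arrives at a barrier of 18.3 kcal/mol above the separated molecules, in electronic energy at ωB97M-V/def2-TZVP//B3LYP-D3(BJ)/def2-SVP in the gas phase. As for the height of the climb, the blind forecast of 29.0 kcal/mol for the barrier in electronic energy above the separated molecules at ωB97M-V/def2-TZVP//B3LYP-D3(BJ)/def2-SVP in the gas phase came out 10.7 kcal/mol too high.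

But is that the only sensible starting point? Two partners can meet in a complex, and that second zero yields a barrier of 25.1 kcal/mol above the complex of the two partners, in electronic energy at ωB97M-V/def2-TZVP//B3LYP-D3(BJ)/def2-SVP in the gas phase. How far apart do the two zeros lie at the level of the geometries? Counted from the complex of the two partners the barrier in electronic energy at B3LYP-D3(BJ)/def2-SVP in the gas phase is 11.0 kcal/mol higher than counted from the separated molecules. One caution: in a basis of this size each partner borrows the other's basis functions once the two are close, which lowers the complex and the transition state by a few kcal/mol against the separated molecules (basis-set superposition).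

The next thing to ask is what the level contributes while the structures stay fixed. Here one set of structures, the saddle point and the minima on both sides as optimised at B3LYP-D3(BJ)/def2-SVP, gives a barrier in electronic energy above the separated molecules in the gas phase of 10.4 kcal/mol at B3LYP-D3(BJ)/def2-SVP, 9.8 kcal/mol at B3LYP-D3(BJ)/6-31G(d), 13.9 kcal/mol at M06-2X/6-31G(d) and 18.3 kcal/mol at ωB97M-V/def2-TZVP. Each of the two mixed levels can be set against the level of the geometries. Set against B3LYP-D3(BJ)/def2-SVP, B3LYP-D3(BJ)/6-31G(d)//B3LYP-D3(BJ)/def2-SVP moves the barrier, counted from the separated molecules, by 0.6 kcal/mol: the two values count as about the same; both barriers are in electronic energy in the gas phase. In the same comparison, set against B3LYP-D3(BJ)/def2-SVP, M06-2X/6-31G(d)//B3LYP-D3(BJ)/def2-SVP raises the barrier, counted from the separated molecules, by 3.5 kcal/mol; both barriers are in electronic energy in the gas phase.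

What happens once the gas phase gives way to a continuum? At B3LYP-D3(BJ)/def2-SVP, in electronic energy, a conductor-like polarizable continuum model of toluene in place of the gas phase raises the barrier, counted from the separated molecules, by 2.3 kcal/mol, and at B3LYP-D3(BJ)/def2-SVP, in electronic energy, the SMD (solvation model based on density) continuum model of toluene in place of the gas phase raises the barrier, counted from the separated molecules, by 2.4 kcal/mol. At B3LYP-D3(BJ)/def2-SVP, in electronic energy, a conductor-like polarizable continuum model of acetonitrile in place of the gas phase raises the barrier, counted from the separated molecules, by 4.3 kcal/mol, and at B3LYP-D3(BJ)/def2-SVP, in electronic energy, the SMD (solvation model based on density) continuum model of acetonitrile in place of the gas phase raises the barrier, counted from the separated molecules, by 3.8 kcal/mol.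

Where, finally, does the step lead? The step shows a -25.9 kcal/mol reaction energy between the minima at the two ends of the path, in electronic energy at ωB97M-V/def2-TZVP//B3LYP-D3(BJ)/def2-SVP in the gas phase. It also carries a -24.4 kcal/mol reaction energy between the minima at the two ends of the path, in electronic energy at B3LYP-D3(BJ)/def2-SVP in the gas phase. It further carries a -32.7 kcal/mol reaction energy between the separate, relaxed molecules of the two sides, in electronic energy at ωB97M-V/def2-TZVP//B3LYP-D3(BJ)/def2-SVP in the gas phase. The blind forecast of -19.0 kcal/mol for the reaction energy in electronic energy between the separate, relaxed molecules of the two sides at ωB97M-V/def2-TZVP//B3LYP-D3(BJ)/def2-SVP in the gas phase came out 13.7 kcal/mol too high.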